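`N[C:5](=[N+:3]=[N-:8])[CH:7](N)[NH2:9]`

Two bonds carry this rearrangement: N9-N8 forms and N9-C7 breaks. In the reactant `N[C:5](=[N+:3]=[N-:8])[CH:7](N)[NH2:9]` the carbon C5 bears an amino group, the diazo unit made of N3 and the terminal N8, and the neighbouring carbon C7. As drawn, N3 has a formal positive charge and N8 a formal negative one. C7 is a saturated carbon with one hydrogen and two amino groups, and one of these is the amino nitrogen N9. In the product `N[C:5](/[N:3]=[N:8]\[NH2:9])=[CH:7]\N` that amino group stands on N8 and has left C7. The chain from C5 now runs through N3 and N8 to N9, no atom carries a formal charge, and C7 keeps a single amino group. The drawn structures show two further adjustments. C5-C7 rises to a double bond. The link between C5 and N3, double in the reactant, is drawn single in the product. The amino group thus moves from one end of a chain of four atoms, C7, C5, N3 and N8, to the other end, while the multiple bonds of the chain shift.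

Several things are open. Does the amino group bind to N8 while it is still held by C7, or is it released and then picked up? Where on the path does the transition state lie? How high is the barrier?

Two conventions are needed to follow the path. For the energies, the level is B3LYP-D3(BJ)/def2-SVP in the gas phase and the energies are given in electronic energy, unless something else is named; a barrier is counted from the minimum at the reactant end of the path. For the bonding, by bond order is meant the Wiberg bond order in the IAO basis, by charge the IAO charge.

The thing to look at in the middle of the path is the position of N9 between its two partners, read from its distances to N8 and to C7 and from the bond orders that go with them. In the calculation, 50% into the stretch of the path in which the bonds change, the electronic energy at B3LYP-D3(BJ)/def2-SVP in the gas phase stands at 32.7 kcal/mol above the minimum at the reactant end of the path; N9-N8 is 1.50 Å long (bond order 0.93), N9-C7 is 1.75 Å long (0.68).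

The place of the saddle point comes next: the transition state lies at 58% of the stretch of the path in which the bonds change. The climb to it comes out as a barrier of 34.5 kcal/mol in electronic energy above the minimum at the reactant end of the path at B3LYP-D3(BJ)/def2-SVP in the gas phase. A single-point energy on the same geometries yields a barrier of 36.5 kcal/mol in electronic energy above the minimum at the reactant end of the path at ωB97M-V/def2-TZVP//B3LYP-D3(BJ)/def2-SVP in the gas phase.

The question of sequence can now be taken up. As for the two bonds to N9, along the path N9-N8 changes before N9-C7. Whether an intermediate interrupts the transfer is settled as well: the path runs in one stage.

What remains is the far end of the path, where the same two distances from N9 and the energy are again the quantities to inspect. At that end, 100% into the stretch of the path in which the bonds change, the electronic energy at B3LYP-D3(BJ)/def2-SVP in the gas phase stands at 19.4 kcal/mol above the minimum at the reactant end of the path; N9-N8 is 1.39 Å long (bond order 1.11), N9-C7 is 2.52 Å long (0.10).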